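A: Read the ring in `CC(=O)c1ccc([C@H:9]2[CH:1]=[CH:8][CH2:6][C:4](=O)[O:7]2)cc1` as drawn. C9 bears a hydrogen and a benzene ring, and that benzene ring carries an acetyl group. C9 is also bonded to the ring oxygen O7, and O7 is bonded to the carbonyl carbon C4 of the lactone.

B: And the other side of the ring?

A: C4 is bonded to the methylene carbon C6. C6 is bonded to C8, and C8 is double-bonded to C1, which is joined back to C9. The lactone is a six-membered ring. It holds an alkene next to the aryl-bearing carbon and a methylene next to the carbonyl.

B: What has to change to reach `C=C/C=C/c1ccc(C(C)=O)cc1` and `O=C=O`?

A: C6-C4 breaks and C9-O7 breaks. C6-C8 rises to a double bond, C1-C9 rises to a double bond, and C8-C1 drops to a single bond. O7-C4 gains double-bond character. C4 and O7 leave with the carbonyl oxygen as carbon dioxide, and the four carbons C9, C1, C8 and C6 stay behind as the chain that bears the aryl ring. The step drawn here, read from left to right, is a retro-hetero-Diels-Alder loss of carbon dioxide from a 3,6-dihydro-2-pyranone to a diene.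

B: Before any numbers, what did the forecaster make of that from the structures alone?

A: The forecaster reasoned that a thermally allowed six-electron cycloreversion would pass through a single transition state with no intermediate. It argued that two sigma bonds would have to be largely broken before the new pi bonds were fully formed. It thought that the strong new carbon-oxygen pi bond would pay back only late. The forecaster judged that the transition state would lie in the middle of the path. It expected a barrier typical of ring fragmentations that release a small stable molecule.

B: And the two breaking bonds, would they go evenly?

A: The forecaster reasoned that radical or cationic character at C9 would spread into the aryl ring. It thought that the ester oxygen lone pairs should assist the cleavage of C9-O7. It judged that the methylene carbon C6 would have less stabilization. The forecaster concluded that C9-O7 would lengthen first and that C6-C4 would lag within the same event.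

B: Then walk the path. What is there to watch?

A: The lengths and orders of C6-C4 and C9-O7, with the energy beside them. By bond order is meant the Wiberg bond order in the IAO basis, by charge the IAO charge. What follows is electronic energy at B3LYP-D3(BJ)/def2-SVP in the gas phase wherever nothing else is named, with each barrier counted from the minimum at the reactant end of the path.

B: Take a point on the climb. Where do the atoms stand there?

A: 24% into the stretch of the path in which the bonds change, the electronic energy at B3LYP-D3(BJ)/def2-SVP in the gas phase stands at 22.2 kcal/mol above the minimum at the reactant end of the path; C6-C4 is 1.55 Å long (bond order 0.91), C9-O7 is 1.85 Å long (0.64).

B: Now the top. Where does the transition state lie?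

A: The transition state lies at 54% of the stretch of the path in which the bonds change. The blind forecast that the transition state would be central holds: judged by how far the bond changes have come, the transition state is central.

B: How high is that saddle point?

A: The calculation finds a barrier in electronic energy above the minimum at the reactant end of the path at B3LYP-D3(BJ)/def2-SVP in the gas phase that comes to 31.3 kcal/mol. Beside it stands a barrier in electronic energy above the minimum at the reactant end of the path at ωB97M-V/def2-TZVP//B3LYP-D3(BJ)/def2-SVP in the gas phase that comes to 38.5 kcal/mol. The blind forecast of 40.0 kcal/mol for the barrier in electronic energy above the minimum at the reactant end of the path at B3LYP-D3(BJ)/def2-SVP in the gas phase came out 8.7 kcal/mol too high.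

B: Do the two breaking bonds change together or one after the other?

A: C9-O7 is half changed at 40% of the stretch of the path in which the bonds change, and C6-C4 is half changed at 65% of that stretch. At the transition state, C6-C4 is less advanced than C9-O7. As for the sequence, the blind forecast that C9-O7 would change before C6-C4 along the path holds: along the path C9-O7 changes before C6-C4.

B: And the profile as a whole?

A: On its shape, the forecast that the path would run in one stage holds: the path has a single stage.

B: Last, the far side of the saddle point. What remains of C6-C4 and C9-O7 at the final point of the stretch?

A: 99% into the stretch of the path in which the bonds change, the electronic energy at B3LYP-D3(BJ)/def2-SVP in the gas phase stands at 11.5 kcal/mol above the minimum at the reactant end of the path; C6-C4 is 2.39 Å long (bond order 0.08), C9-O7 is 2.48 Å long (0.02). The point at 99% of that stretch is not the path's end: its energy stands 17.5 kcal/mol above the minimum at the product end of the path. The step has a reaction energy in electronic energy between the minima at the two ends of the path at B3LYP-D3(BJ)/def2-SVP in the gas phase that comes to -6.0 kcal/mol.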